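What does the step `CCC[C:4]#[C:2][C@H:6](C)[O:9][CH:3]=[CH2:1]>>CCC[C:4]([CH2:1][CH:3]=[O:9])=[C:2]=[CH:6]C` look like at its transition state, and how high is its barrier?

On seeing only these structures, the forecaster reasoned that C1, C3, O9, C6, C2 and C4 would form a cyclic array, and it thought the barrier would be that of a single transition state.

Let us read the drawing with that in mind. C6 carries a methyl group and the oxygen O9, and it is joined to C2. O9 carries the vinyl group through C3, and C1 is the end of that group. C4, at the other end of the triple bond, carries a propyl chain. C1-C4 forms and O9-C6 breaks. C3-O9 rises to a double bond and C1-C3 drops to a single bond, so the vinyl ether end becomes an aldehyde. C6-C2 rises to a double bond, so the triple bond gives way to an allene.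

The forecaster reasoned that the methyl group on C6 would loosen the breaking bond somewhat. It expected this to lower the barrier and to let O9-C6 be rather long at the transition state. It thought the propyl group on C4 would have little electronic effect and would keep the forming bond a little longer. The forecaster argued that the linear carbon would have to bend as C1-C4 forms, and it expected that demand to raise the barrier and to shift the transition state somewhat toward product. The forecaster judged that a carbon-oxygen double bond replacing a single one would make the reaction exothermic. It expected the allene to keep that moderate, and it concluded that the transition state would be central. It guessed a figure for the barrier, one for C1-C4 and one for O9-C6.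

As drawn, from left to right, this step is a propargyl Claisen-type [3,3]-sigmatropic rearrangement to an allene.

In the computed transition state, the group on the carbon losing its bond to oxygen is pseudo-equatorial: seen along the breaking bond, it lies farther than that carbon's hydrogen from the carbon beyond the oxygen; the pseudo-axial arrangement was not computed, so this barrier is that of the pseudo-equatorial arrangement alone and is not shown to be the reaction's lowest.

Now let us turn to the calculation and go through it one item at a time, geometry before energy. Take the bond that breaks: the optimised structures have an O9-C6 distance of 1.43 Å at the reactant end of the path and an O9-C6 distance of 1.88 Å at the transition state. The forecast of 1.95 Å for O9-C6 is 0.07 Å longer than the calculated value and counts as a hit.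

Next comes the new bond, for which the path shows a C1-C4 distance of 1.52 Å at the product end of the path and a C1-C4 distance of 2.30 Å at the transition state. The forecast of 2.20 Å for C1-C4 is 0.10 Å shorter than the calculated value and counts as a hit.

How far has each bond come at the transition state? A second measure helps here. For this measure, the charges are IAO charges and the bond orders are of Wiberg's kind, in the IAO basis, at B3LYP-D3(BJ)/def2-SVP. The saddle point carries a bond order of 0.28 for C1-C4 at the transition state and a bond order of 0.45 for O9-C6. Around the ring, the calculation also has a bond order of 1.37 for C3-O9, a bond order of 1.35 for C6-C2 and a bond order of 1.54 for C1-C3. Then comes a bond order of 2.40 for C2-C4. In terms of progress, C1-C4 stands at 29% of its change in bond order, and O9-C6 stands at 52% of its change in bond order. The two forming and breaking bonds have made 40% of their change in bond order on average. At the transition state, C1-C4 is less advanced than O9-C6. The blind forecast that the transition state would be central holds: the transition state is central.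

That leaves the energies, and they need a word on convention: the level is ωB97M-V/def2-TZVP//B3LYP-D3(BJ)/def2-SVP in the gas phase and the energies are given in electronic energy with zero-point energy, unless something else is named; a barrier is counted from the reactant at its lowest located minimum. Comparing the two ends of the step, the calculation arrives at a reaction energy in electronic energy with zero-point energy between the separate, relaxed molecules of the two sides at ωB97M-V/def2-TZVP//B3LYP-D3(BJ)/def2-SVP in the gas phase that comes to -17.8 kcal/mol. For the height you asked about, it gives a 31.3 kcal/mol barrier in electronic energy with zero-point energy above the reactant at its lowest located minimum at ωB97M-V/def2-TZVP//B3LYP-D3(BJ)/def2-SVP in the gas phase. The blind forecast of 31.0 kcal/mol for the barrier in electronic energy with zero-point energy above the reactant at its lowest located minimum at ωB97M-V/def2-TZVP//B3LYP-D3(BJ)/def2-SVP in the gas phase lies 0.3 kcal/mol under the calculated value and counts as a hit.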